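Which bonds have to be made and broken in `C[C:4](=[O:6])[N-:7][N+:3]#[C:2]c1cccc(C#N)c1>>C[c:4]1[o:6][c:2](-c2cccc(C#N)c2)[n:3][n:7]1`, and how does this step stand in its class?

As drawn, from left to right, this step is a ring closure of an N-acyl nitrile imine to a 1,3,4-oxadiazole.

C2-O6 has to be made, and no bond has to be broken. C4-O6 drops to a single bond, N7-C4 rises to a double bond, and C2-N3 drops to a double bond. The reactant is an open chain with two formal charges: N7 is negative and N3 is positive. C4 is a carbonyl carbon that carries a methyl group, a double bond to O6 and a single bond to N7. N7 is also bonded to N3, and N3 is joined to C2 by a triple bond. C2 carries a benzene ring, and a cyano group stands on that ring meta to C2. The product is a neutral molecule with a five-membered ring of one oxygen, two nitrogens and two carbons. O6 stands between C2 and C4 in that ring, and C2 and C4 each have a ring nitrogen as their other ring neighbour: N3 at C2, N7 at C4.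

The energies are electronic, in the gas phase; only the level of the energy changes: the geometries are those of B3LYP-D3(BJ)/def2-SVP; each reaction energy is taken between the reactant and the product, each at its lowest located minimum. For this step the calculation gives a reaction energy of -34.7 kcal/mol at B3LYP-D3(BJ)/def2-SVP and of -33.5 kcal/mol at B3LYP-D3(BJ)/def2-TZVP; the shift is +1.2 kcal/mol. Among the 134 steps counted for this class, the median shift is +0.9 kcal/mol and eight of ten fall between +0.1 kcal/mol and +1.4 kcal/mol; this step is among those counted and lies inside that span. Given a further step of the class, the reaction energy at B3LYP-D3(BJ)/def2-TZVP is estimated as the one at B3LYP-D3(BJ)/def2-SVP plus 0.9 kcal/mol, allowing 0.8 kcal/mol, that span's farthest reach from its median; that margin is on the change of level alone. Applied to this step, the rule turns -34.7 kcal/mol into -33.8 kcal/mol (plus 0.9 kcal/mol); the calculation at B3LYP-D3(BJ)/def2-TZVP has -33.5 kcal/mol; the difference, 0.3 kcal/mol, is inside the margin. On the same geometries the more reliable ωB97M-V/def2-TZVP gives this step a reaction energy of -44.0 kcal/mol.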